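In `c1ccc([C:7]#[N+:3][S-:2])cc1.Fc1cccc([C:5]#[CH:8])c1>>Fc1cccc(-[c:5]2[c:7](-c3ccccc3)[n:3][s:2][cH:8]2)c1`, two bonds form, C7-C5 and S2-C8, and no drawn bond breaks outright. The two triple bonds of the drawing, C7-N3 in `[S-][N+]#Cc1ccccc1` and C5-C8 in `C#Cc1cccc(F)c1`, end as bonds of the new ring. The product `Fc1cccc(-c2csnc2-c2ccccc2)c1` holds a five-membered ring, with the phenyl group and the fluorophenyl group on neighbouring ring carbons, and with sulfur and nitrogen bonded to each other. As drawn, from left to right, this step is a 1,3-dipolar cycloaddition of a nitrile sulfide to an alkyne.

How high does the saddle point lie on the way from the two separated molecules to this ring? What happens to that height when one kind of energy replaces another, and when another level of theory is applied to the same structures? Energies are given in electronic energy at ωB97M-V/def2-TZVP//B3LYP-D3(BJ)/def2-SVP in the gas phase and a barrier is counted from the separated molecules, unless something else is named. The starting figure for this step is a barrier that comes to 8.9 kcal/mol in electronic energy above the separated molecules at ωB97M-V/def2-TZVP//B3LYP-D3(BJ)/def2-SVP in the gas phase.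

What becomes of this number once the nuclei are allowed their vibrations? Zero-point energy brings a barrier that comes to 9.3 kcal/mol in electronic energy with zero-point energy above the separated molecules at ωB97M-V/def2-TZVP//B3LYP-D3(BJ)/def2-SVP in the gas phase. Stated as a shift, the barrier, counted from the separated molecules, moves by 0.4 kcal/mol when electronic energy with zero-point energy takes the place of electronic energy at B3LYP-D3(BJ)/def2-SVP in the gas phase: the two values count as about the same. Enthalpy is the next rung on the ladder. The enthalpy of activation is the difference in enthalpy between the saddle point and the separated molecules, which is electronic energy plus the zero-point and thermal contributions and the pressure-volume term. For this cycloaddition the calculation arrives at a barrier that comes to 9.1 kcal/mol in enthalpy above the separated molecules at ωB97M-V/def2-TZVP//B3LYP-D3(BJ)/def2-SVP in the gas phase. In the same comparison, the barrier, counted from the separated molecules, moves by 0.2 kcal/mol when enthalpy takes the place of electronic energy at B3LYP-D3(BJ)/def2-SVP in the gas phase: the two values count as about the same.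

Free energy comes next, and the step then shows a barrier that comes to 22.3 kcal/mol in free energy (harmonic, 1 atm) above the separated molecules at ωB97M-V/def2-TZVP//B3LYP-D3(BJ)/def2-SVP in the gas phase. Written as a shift, the barrier, counted from the separated molecules, rises by 13.4 kcal/mol when free energy (harmonic, 1 atm) takes the place of electronic energy at B3LYP-D3(BJ)/def2-SVP in the gas phase. The treatment of the low modes is the next variable, and with it the step shows a barrier that comes to 23.4 kcal/mol in free energy (low modes after Grimme, 1 atm) above the separated molecules at ωB97M-V/def2-TZVP//B3LYP-D3(BJ)/def2-SVP in the gas phase. The standard state closes the ladder. Referring the harmonic treatment to concentration gives a barrier that comes to 20.4 kcal/mol in free energy (harmonic, 1 M) above the separated molecules at ωB97M-V/def2-TZVP//B3LYP-D3(BJ)/def2-SVP in the gas phase. The same change of reference, applied with the low modes treated, gives a barrier that comes to 21.5 kcal/mol in free energy (low modes after Grimme, 1 M) above the separated molecules at ωB97M-V/def2-TZVP//B3LYP-D3(BJ)/def2-SVP in the gas phase.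

The structures can stay fixed while the level of theory changes. Level after level on the same structures (the saddle point and the minima on both sides, from B3LYP-D3(BJ)/def2-SVP), the barrier in electronic energy above the separated molecules in the gas phase reads 5.1 kcal/mol at B3LYP-D3(BJ)/def2-SVP, 4.2 kcal/mol at PBE0-D3(BJ)/def2-SVP, 11.4 kcal/mol at ωB97X-D/def2-TZVP and 8.9 kcal/mol at ωB97M-V/def2-TZVP. Two shifts can then be read against the level that supplied the geometries. With B3LYP-D3(BJ)/def2-SVP as the reference, PBE0-D3(BJ)/def2-SVP//B3LYP-D3(BJ)/def2-SVP moves the barrier, counted from the separated molecules, by no more than 0.9 kcal/mol, in electronic energy in the gas phase: the two values count as about the same. With B3LYP-D3(BJ)/def2-SVP as the reference, ωB97X-D/def2-TZVP//B3LYP-D3(BJ)/def2-SVP gives a barrier, counted from the separated molecules, that is 6.3 kcal/mol higher, in electronic energy in the gas phase.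

What remains is where the step leads. The path ends with a -67.1 kcal/mol reaction energy in electronic energy between the minima at the two ends of the path at B3LYP-D3(BJ)/def2-SVP in the gas phase. The step also has a -76.8 kcal/mol reaction energy in electronic energy between the minima at the two ends of the path at ωB97M-V/def2-TZVP//B3LYP-D3(BJ)/def2-SVP in the gas phase.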